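In `CC[CH:1]=[N+:5]=[N-:2].COC(=O)[C:3]#[C:6]C(F)(F)F>>CC[C@@H:1]1[N:5]=[N:2][C:3](C(=O)OC)=[C:6]1C(F)(F)F` an ethyl group sits on C1, a methyl ester group on C3 and a trifluoromethyl group on C6. The step drawn here, read from left to right, is a 1,3-dipolar cycloaddition of a diazo compound to an alkyne.

C1 is the carbon end of the diazo unit in `CC[CH:1]=[N+:5]=[N-:2]`: besides the ethyl group it carries one hydrogen and a double bond to N5. N5, the middle atom, is drawn with a formal plus charge. N2, the outer atom, is drawn with a formal minus charge and bears no group at all. The alkyne is `COC(=O)[C:3]#[C:6]C(F)(F)F`. Its two carbons, C3 and C6, are joined by a triple bond, and neither carries a hydrogen: C3 is attached to the carbonyl carbon of the ester group, C6 to the carbon of the trifluoromethyl group.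

The reaction as drawn pairs the ends one way. C1 meets C6, which puts the carbon with the ethyl group next to the carbon with the trifluoromethyl group, and N2 meets C3, the carbon with the ester group. Two bonds form: C1-C6 and N2-C3. In the same step, C1-N5 drops to a single bond and C6-C3 goes from a triple to a double bond, while N5-N2 is drawn as a double bond on both sides of the arrow. At the saddle point the reacting atoms form a ring of five atoms.

The product has a five-membered ring closed by the two new bonds, and the formal charges are gone. C1 is now a stereocentre, drawn as one hand, and a carbon-carbon double bond joins the carbons that bear the ester and trifluoromethyl groups.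

Geometries from B3LYP-D3(BJ)/def2-SVP; on them electronic energies in the gas phase, barriers from the complex of the two partners. The two molecules first bind to a complex that lies 9.3 kcal/mol below them at B3LYP-D3(BJ)/def2-SVP; the saddle point lies above that complex and 2.5 kcal/mol below the separated molecules: hence the barriers here count from the complex. The depth of the complex is no sharp number here: in a double-zeta basis close partners borrow each other's basis functions, and that lowers both the complex and the transition state by a few kcal/mol against the separated molecules. At B3LYP-D3(BJ)/def2-SVP this step's barrier is 6.8 kcal/mol, at ωB97M-V/def2-TZVP 7.6 kcal/mol: a move by +0.8 kcal/mol. In its class, 248 steps computed alike, the same change comes to +1.9 kcal/mol in the median and to between +0.7 kcal/mol and +3.3 kcal/mol in eight of ten: this step lies inside that span. The barrier at B3LYP-D3(BJ)/def2-SVP with the class's median added came within 1.4 kcal/mol of the barrier at ωB97M-V/def2-TZVP in eight of ten or more of these steps: allow for as much on a next step of the class. This step's own sum, 8.7 kcal/mol, misses its barrier at ωB97M-V/def2-TZVP by 1.1 kcal/mol: within the allowance; without the median added the miss is 0.8 kcal/mol; this step is itself among the 248 steps counted.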